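`O=[C:5]=[CH:8]Cl.c1ccc(CC[CH:4]=[O:7])cc1>>O=[C:5]1[C@H:8](Cl)[C@H:4](CCc2ccccc2)[O:7]1`

`O=[C:5]=[CH:8]F.c1ccc(CC[CH:4]=[O:7])cc1>>O=[C:5]1[C@H:8](F)[C@H:4](CCc2ccccc2)[O:7]1`

One class holds both reactions shown: taken from left to right as drawn, either one is a [2+2] cycloaddition of a ketene with a carbonyl compound to a beta-lactone.

The single change between the two reactions is the halogen on C8: chlorine in the chloro member, fluorine in the fluoro member. The left-hand side of each holds two separate molecules. One is the ketene, in which C8 carries the halogen and a hydrogen and is double-bonded to C5, and C5 is double-bonded to an oxygen of its own. The other, common to both members, is an aldehyde whose carbonyl group is C4 and O7; C4 bears a two-carbon chain that ends in a phenyl ring. The right-hand side of each holds one molecule, a beta-lactone with a four-membered ring. Two new bonds are present there: C8-C4 forms and C5-O7 forms, in both members. No connection between two atoms is gone entirely, yet C8-C5 drops to a single bond, and C4-O7 drops to a single bond. The halogen stands directly on an atom whose bonds change, on each side: on the left on the ketene's C8, on the right on the ring carbon C8, which lies between C5 and C4.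

Both reaction energies are defined alike: the difference between the separate, relaxed molecules of the two sides, with the left-hand side subtracted; what is compared throughout is the electronic reaction energy in the gas phase; the structures of reactants and products were optimised once, at B3LYP-D3(BJ)/def2-SVP, and both levels use them; a difference of 1.0 kcal/mol or less is too close to call; above that, the lower reaction energy is the more negative or less positive one.

The chloro member has a reaction energy of -32.4 kcal/mol at B3LYP/def2-SVP, the fluoro member one of -40.5 kcal/mol; the fluoro member's reaction energy is the lower of the two, by 8.1 kcal/mol.

The chloro member's reaction energy at B3LYP-D3(BJ)/def2-SVP amounts to -38.7 kcal/mol, the fluoro member's to -45.7 kcal/mol; the two differ by 7.0 kcal/mol, with the fluoro member the lower.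

On paper, the fluoro member's reaction forwards and the chloro member's backwards add up to an exchange, whose energy is the fluoro member's reaction energy less the chloro member's.

The shifts from B3LYP/def2-SVP to B3LYP-D3(BJ)/def2-SVP are -6.3 kcal/mol (the chloro member) and -5.2 kcal/mol (the fluoro member); the difference between the two changes by 1.1 kcal/mol, from -8.1 kcal/mol to -7.0 kcal/mol.

In this class, where 461 pairs of 357 reactions are counted, by size, reaction energies shift by 5.4 kcal/mol in the median and differences change by 0.9 kcal/mol; eight in ten differences change by no more than 1.5 kcal/mol; for the 396 pairs that can be ranked at B3LYP/def2-SVP, the ranking at B3LYP-D3(BJ)/def2-SVP is the same in 379, reversed in none and too close to call in 17; this pair is one of the pairs counted for the class.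

Looking ahead to the next pair of this class, carry the difference at B3LYP/def2-SVP over unchanged; eight times out of ten the difference at B3LYP-D3(BJ)/def2-SVP lies within 1.5 kcal/mol of that; in 379 of the 396 ranked pairs the lower member stays the same; single reaction energies are shifted at least twice as much, 5.4 kcal/mol against 0.9 kcal/mol in the median; the 1.5 kcal/mol reflects how the differences scatter, not how accurate either level is.

Carried over unchanged, this pair's difference would be off by 1.1 kcal/mol, within the 1.5 kcal/mol allowed; and the fluoro member keeps the lower reaction energy from B3LYP/def2-SVP to B3LYP-D3(BJ)/def2-SVP.

How often such an estimate holds was counted on some computed cases of the class; for further cases it may hold less often.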